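A: Take the step as drawn: `c1cc(-[c:5]2cc[c:8]([O:7][CH2:11][CH:2]=[CH2:10])[cH:1][cH:6]2)co1>>C1=C[C:5](c2ccoc2)=[CH:6][C@@H:1]([CH2:10][CH:2]=[CH2:11])[C:8]1=[O:7]`. O7 stands on the ring carbon C8 and carries the allyl chain through C11. C1 is the ring carbon next to C8 and bears a hydrogen. The furan ring stands on C5, opposite C8 in the benzene ring.

B: Which bonds have to change?

A: C1-C10 forms and O7-C11 breaks. C8-O7 rises to a double bond, and C1-C8 drops to a single bond. In the chain, C11-C2 rises to a double bond and C2-C10 drops to a single bond.

A: As drawn, from left to right, this step is a Claisen-type [3,3]-sigmatropic rearrangement of an allyl vinyl or allyl aryl ether, sulfide or amine.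

B: And the transition state?

A: Its ring of six atoms is a boat.

B: From the structures alone, how high should the climb be?

A: The forecaster reasoned that giving up the stabilisation of the benzene ring would make the step intrinsically slow. The forecaster expected the furyl group on C5 to lower the barrier slightly. It argued that the boat should cost a penalty on top of a chair barrier.

B: And the product?

A: The forecaster expected the new carbonyl and the new carbon-carbon bond to pay back part of the lost ring, but it judged the product to lie above the ether.

B: Then the energies.

A: For everything that comes now, unless the sentence names something else, read every energy as electronic energy at ωB97M-V/def2-TZVP on geometries from B3LYP-D3(BJ)/def2-SVP in the gas phase and every barrier as measured from the reactant at its lowest located minimum. The saddle point stands at a barrier of 45.3 kcal/mol in electronic energy above the reactant at its lowest located minimum at ωB97M-V/def2-TZVP//B3LYP-D3(BJ)/def2-SVP in the gas phase. On its height, the blind forecast of 37.0 kcal/mol for the barrier in electronic energy above the reactant at its lowest located minimum at ωB97M-V/def2-TZVP//B3LYP-D3(BJ)/def2-SVP in the gas phase was 8.3 kcal/mol too low.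

B: What happens beyond the bare electronic energy?

A: Zero-point energy is the vibrational energy that a molecule keeps even at absolute zero. With it the calculation has a barrier of 43.4 kcal/mol in electronic energy with zero-point energy above the reactant at its lowest located minimum at ωB97M-V/def2-TZVP//B3LYP-D3(BJ)/def2-SVP in the gas phase. Enthalpy gives a barrier of 43.2 kcal/mol in enthalpy above the reactant at its lowest located minimum at ωB97M-V/def2-TZVP//B3LYP-D3(BJ)/def2-SVP in the gas phase. Free energy enters as a barrier of 44.1 kcal/mol in free energy (harmonic, 1 atm) above the reactant at its lowest located minimum at ωB97M-V/def2-TZVP//B3LYP-D3(BJ)/def2-SVP in the gas phase, and the other standard state gives a barrier of 44.1 kcal/mol in free energy (harmonic, 1 M) above the reactant at its lowest located minimum at ωB97M-V/def2-TZVP//B3LYP-D3(BJ)/def2-SVP in the gas phase. The other treatment of the low modes gives a barrier of 43.8 kcal/mol in free energy (low modes after Grimme, 1 atm) above the reactant at its lowest located minimum at ωB97M-V/def2-TZVP//B3LYP-D3(BJ)/def2-SVP in the gas phase and a barrier of 43.8 kcal/mol in free energy (low modes after Grimme, 1 M) above the reactant at its lowest located minimum at ωB97M-V/def2-TZVP//B3LYP-D3(BJ)/def2-SVP in the gas phase.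

B: What do other levels give on the same geometries?

A: With the saddle point and the minima on both sides kept as optimised at B3LYP-D3(BJ)/def2-SVP, the barrier in electronic energy above the reactant at its lowest located minimum in the gas phase comes to 38.0 kcal/mol at B3LYP-D3(BJ)/def2-SVP, 36.4 kcal/mol at B3LYP-D3(BJ)/6-31G(d), 42.0 kcal/mol at PBE0-D3(BJ)/def2-SVP, 40.0 kcal/mol at PBE0-D3(BJ)/def2-TZVP and 45.3 kcal/mol at ωB97M-V/def2-TZVP.

B: And against the level of the geometry itself?

A: Set against B3LYP-D3(BJ)/def2-SVP, B3LYP-D3(BJ)/6-31G(d)//B3LYP-D3(BJ)/def2-SVP lowers the barrier, counted from the reactant at its lowest located minimum, by 1.6 kcal/mol; both barriers are in electronic energy in the gas phase. Set against B3LYP-D3(BJ)/def2-SVP, PBE0-D3(BJ)/def2-SVP//B3LYP-D3(BJ)/def2-SVP raises the barrier, counted from the reactant at its lowest located minimum, by 4.0 kcal/mol; both barriers are in electronic energy in the gas phase. Set against B3LYP-D3(BJ)/def2-SVP, PBE0-D3(BJ)/def2-TZVP//B3LYP-D3(BJ)/def2-SVP raises the barrier, counted from the reactant at its lowest located minimum, by 2.0 kcal/mol; both barriers are in electronic energy in the gas phase.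

B: And a continuum solvent?

A: Going from the gas phase to a conductor-like polarizable continuum model of acetonitrile at B3LYP-D3(BJ)/def2-SVP, in electronic energy, lowers the barrier, counted from the reactant at its lowest located minimum, by 2.0 kcal/mol. Going from the gas phase to the SMD (solvation model based on density) continuum model of acetonitrile at B3LYP-D3(BJ)/def2-SVP, in electronic energy, lowers the barrier, counted from the reactant at its lowest located minimum, by 1.4 kcal/mol.

B: The other solvent?

A: Going from the gas phase to a conductor-like polarizable continuum model of toluene at B3LYP-D3(BJ)/def2-SVP, in electronic energy, lowers the barrier, counted from the reactant at its lowest located minimum, by 1.1 kcal/mol. Going from the gas phase to the SMD (solvation model based on density) continuum model of toluene at B3LYP-D3(BJ)/def2-SVP, in electronic energy, moves the barrier, counted from the reactant at its lowest located minimum, by 0.8 kcal/mol: the two values count as about the same.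

B: Where does the step lead?

A: The path has a 10.4 kcal/mol reaction energy in electronic energy between the minima at the two ends of the path at ωB97M-V/def2-TZVP//B3LYP-D3(BJ)/def2-SVP in the gas phase. The same path shows a 12.4 kcal/mol reaction energy in electronic energy between the minima at the two ends of the path at B3LYP-D3(BJ)/def2-SVP in the gas phase. The step carries a 9.0 kcal/mol reaction energy in electronic energy between the reactant and the product, each at its lowest located minimum at ωB97M-V/def2-TZVP//B3LYP-D3(BJ)/def2-SVP in the gas phase. The blind forecast of 10.0 kcal/mol for the reaction energy in electronic energy between the reactant and the product, each at its lowest located minimum at ωB97M-V/def2-TZVP//B3LYP-D3(BJ)/def2-SVP in the gas phase was 1.0 kcal/mol too high, which counts as a hit.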